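`CC(=O)c1ccc([C:1](=O)[O:2]/[CH:4]=[CH:6]\[C:8](C)=[O:5])cc1>>CC(=O)c1ccc([C:1](=O)[O:5]/[C:8](C)=[CH:6]\[CH:4]=[O:2])cc1`

`C[C:8](=[O:5])/[CH:6]=[CH:4]\[O:2][C:1](=O)c1ncco1>>C/[C:8]([O:5][C:1](=O)c1ncco1)=[CH:6]/[CH:4]=[O:2]`

Read from left to right, both reactions drawn here are of one class: each is a 1,5-shift of an acyl group between the two oxygens of an enol ester of a 1,3-dicarbonyl compound.

A single group is changed between the two structures: the one on C1, the carbonyl carbon of the ester. In the 4-acetylphenyl member, C1 carries a benzene ring with an acetyl group at the para position. In the oxazol-2-yl member, C1 carries an oxazole ring through the ring carbon that stands between the ring oxygen and the ring nitrogen. The benzene ring has six atoms and the oxazole ring five.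

The rest of each reactant is the same chain. O2 links C1 to C4, C4 is double-bonded to C6, and C6 is joined to C8, the ketone carbon, which bears a methyl group and the carbonyl oxygen O5.

In both reactions the acyl group passes from one oxygen to the other: the new bond O5-C1 forms and O2-C1 breaks. C1 is the atom that gains one bond and loses the other, and the changed group sits directly on it. Along the chain, O5-C8 drops to a single bond, C8-C6 rises to a double bond, C6-C4 drops to a single bond and C4-O2 rises to a double bond. The atoms of the two rings and the acetyl group on the benzene ring keep their bonds as drawn.

Each product is an enol ester on the other oxygen: O5 now bears the acyl group, C8 keeps its methyl group, and C4 and O2 make up an aldehyde group at the end of the chain.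

The geometries come from B3LYP-D3(BJ)/def2-SVP for both levels; which barrier is the lower is said only for gaps over 1.0 kcal/mol; a barrier means, for both members, the height above the reactant at its lowest located minimum; the numbers compared are electronic energies in the gas phase.

At B3LYP/def2-SVP the barrier is 20.7 kcal/mol for the 4-acetylphenyl member and 19.3 kcal/mol for the oxazol-2-yl member: the oxazol-2-yl member has the lower one, by 1.4 kcal/mol.

The 4-acetylphenyl member's barrier stands at 18.9 kcal/mol and the oxazol-2-yl member's at 18.5 kcal/mol at B3LYP-D3(BJ)/def2-SVP; with 0.4 kcal/mol between the two, the barriers are too close to call.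

The change from B3LYP/def2-SVP to B3LYP-D3(BJ)/def2-SVP moves the 4-acetylphenyl member's barrier by -1.8 kcal/mol and the oxazol-2-yl member's by -0.8 kcal/mol; the gap between the two, counted as the oxazol-2-yl member's barrier less the 4-acetylphenyl member's, changes from -1.4 kcal/mol to -0.4 kcal/mol, by 1.0 kcal/mol.

For the 311 pairs counted in this class, which 235 reactions make up, a gap moves by 0.2 kcal/mol in the median where a barrier moves by 0.6 kcal/mol (sizes alone), and by 1.0 kcal/mol or less in eight pairs of ten; of the 179 pairs whose gap is called at B3LYP/def2-SVP, the order is kept at B3LYP-D3(BJ)/def2-SVP by 159, turned round by none and too close to call for 20; this pair is among those counted.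

Turning to a further pair of the class, carry the gap over from B3LYP/def2-SVP to B3LYP-D3(BJ)/def2-SVP unchanged and allow 1.0 kcal/mol, which covers eight cases of ten; a single barrier is another matter: its median move, 0.6 kcal/mol, is at least twice the gap's, 0.2 kcal/mol; what is counted is how the change of level carries through a pair, not the error of either level.

This pair's own move of the gap, 1.0 kcal/mol, lies within the 1.0 kcal/mol of eight in ten; the oxazol-2-yl member has the lower barrier at B3LYP/def2-SVP; at B3LYP-D3(BJ)/def2-SVP the two are too close to call.

How often such an estimate holds was counted on some computed cases of the class; for further cases it may hold less often.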